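The forecaster thought of a four-center fragmentation the moment these structures went up on our board. So let us write the step out: `N[C:5](N)(O)[CH2:4][OH:9]>>N[CH:5](N)O.[O:9]=[CH2:4]`. We read the drawing together. O9 carries H9, C4 joins O9 to C5, and C5 bears two amino groups and a hydroxyl group. H9 has to leave O9, so O9-H9 breaks and C5-H9 forms. C5-C4 breaks as well, and C4-O9 rises to a double bond. The fragments are `NC(N)O` and `C=O`.

Now we follow the forecaster's line of thought. The forecaster pictured C5, C4, O9 and H9 as a ring of four atoms, with H9 bridging oxygen and carbon. It reasoned that this ring would be awkward because the hydrogen could not travel along a straight line between the two atoms, and the orbitals at the changing bonds would line up badly. The forecaster judged that the groups on C5 would matter through their electrons. If H9 arrived as a proton, C5 would have to carry carbanion character, and the forecaster argued that the amino and hydroxyl groups would make that worse. If H9 moved with hydride character, the nitrogen lone pairs could help C5, but O9 would have to give up a hydride, which the forecaster judged unfavorable. The forecaster inferred that the climb would be costly, with no real relief from the substituents. It assumed a step at most mildly endothermic, so the transition state should be central. The forecaster expected C5-C4 to be stretched past bonding distance at that point, and it pictured C5-H9 as partly made.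

With that on the left of the board, we turn to the calculation on the right. What follows is electronic energy at B3LYP-D3(BJ)/def2-SVP in the gas phase wherever nothing else is named, with each barrier counted from the minimum at the reactant end of the path.

How high is the climb? The calculation gives a barrier of 97.3 kcal/mol in electronic energy above the minimum at the reactant end of the path at B3LYP-D3(BJ)/def2-SVP in the gas phase. The blind forecast of 62.0 kcal/mol for the barrier in electronic energy above the minimum at the reactant end of the path at B3LYP-D3(BJ)/def2-SVP in the gas phase was 35.3 kcal/mol too low. For the step as a whole we write down a reaction energy in electronic energy between the minima at the two ends of the path at B3LYP-D3(BJ)/def2-SVP in the gas phase that comes to 19.7 kcal/mol. At this level and between these minima, the step is more endothermic than the forecaster assumed. Along the way from `NC(N)(O)CO` to the two fragments, the path runs in one stage.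

Let us take the bonds one at a time, starting with the one between the two carbons. Here we have a C5-C4 distance of 1.54 Å at the reactant end of the path and then a C5-C4 distance of 2.01 Å at the transition state. The forecast of 2.10 Å for C5-C4 was 0.09 Å too long, which counts as a hit.

The new bond to hydrogen comes next. It ends up with a C5-H9 distance of 1.11 Å at the product end of the path, against a C5-H9 distance of 1.47 Å at the transition state. On this distance, the forecast of 1.45 Å for C5-H9 was 0.02 Å too short, which counts as a hit.

That leaves the bond the hydrogen is leaving, with an O9-H9 distance of 0.98 Å at the reactant end of the path and then an O9-H9 distance of 1.39 Å at the transition state.

Distances alone tell us only so much, so we add a second measure to the board. By bond order is meant the Wiberg bond order in the IAO basis, by charge the IAO charge. Charges are next on the board. The migrating hydrogen has H9 with a charge of 0.33 e at the reactant end of the path and then H9 with a charge of 0.37 e at the transition state. Its old partner has O9 with a charge of -0.54 e at the reactant end of the path and then O9 with a charge of -0.62 e at the transition state. For the carbon that receives it we note C5 with a charge of 0.40 e at the reactant end of the path and then C5 with a charge of 0.35 e at the transition state.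

Now the bond orders at the saddle point. We write down a bond order of 0.18 for C5-H9 and a bond order of 0.22 for O9-H9. The bond order of C5-C4 at the transition state, 0.40, is larger than that of O9-H9, 0.22. The carbon-oxygen bond of the departing fragment shows a bond order of 1.11 for C4-O9 at the transition state.

How far has each bond come on its way? C5-H9 has covered 20% of the way to its product bond order; O9-H9 has covered 74% of the way to its product bond order; C5-C4 has covered 58% of the way to its product bond order. O9-H9 is further along than C5-H9 at the transition state, and at the transition state, C5-C4 is further along than C5-H9. On average the three forming and breaking bonds stand at 50% of their change in bond order at the transition state. Beside that figure we write a synchronicity of 0.70 at the transition state.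

Where on the path does the saddle point stand? The blind forecast that the transition state would be central holds: this is a central transition state.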